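Student: How high is the barrier when these two molecules close a ring, and what does the transition state look like?

Tutor: Let me begin with what a forecaster thought on seeing nothing but the drawn structures. The forecaster pictured an azide adding across a carbon-carbon double bond in a single event. The forecaster reasoned that the cyano-bearing methylene group on the azide should pull electron density away from it. It reasoned that the alkene, with only alkyl-type groups on one carbon, should be weakly activated. To the forecaster neither frontier interaction should stand out, so the barrier was expected in the usual range for an azide meeting a simple alkene. The forecaster thought the fully substituted alkene carbon should push that barrier up somewhat.

On geometry, the forecaster expected the unsubstituted methylene end to be the open one, so its new bond to the terminal nitrogen should be the shorter of the two partial bonds. The forecaster assumed that the other new bond, flanked by the methyl and hydroxymethyl groups and by the substituent on nitrogen, would stay longer. Both distances were expected to remain above the lengths of the finished ring bonds. The forecaster judged that the alkene would be only mildly reshaped at that point, so the saddle point should be early.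

Now to the molecules themselves, and some names for them: partner A is `N#CC[N:6]=[N+:3]=[N-:9]`, which bears N3, N6 and N9, and partner B is `[CH2:7]=[C:2](C)CO`, which bears C2 and C7. Reading the drawn structures, N6 carries the cyanomethyl group, N3 is the middle nitrogen and N9 is the free end of the azide. On the other molecule, C2 carries the methyl and the hydroxymethyl group, and C7 is the plain methylene end. The bond N6-C2 forms and the bond N9-C7 forms, so the product is a ring of five atoms containing three nitrogens and two carbons. In the drawing, C2-C7 and N6-N3 each drop to a single bond. The reacting atoms also make a ring of five at the transition state, and the path runs in one stage.

What does the approach cost? A word on conventions is due here: energies are given in electronic energy at ωB97M-V/def2-TZVP//B3LYP-D3(BJ)/def2-SVP in the gas phase, unless something else is named, and a barrier is counted from the separated molecules. The two molecules have to reshape themselves on the way to the saddle point, and the analysis charges 20.9 kcal/mol of electronic energy to distort partner A into its transition-state shape at B3LYP-D3(BJ)/def2-SVP in the gas phase. For the alkene the corresponding figure is 9.4 kcal/mol of electronic energy to distort partner B into its transition-state shape at B3LYP-D3(BJ)/def2-SVP in the gas phase. Against these stands an electronic interaction energy of -20.4 kcal/mol between the two distorted partners at the transition state at B3LYP-D3(BJ)/def2-SVP in the gas phase. On the geometry's own method the calculation finds a barrier in electronic energy above the separated molecules at B3LYP-D3(BJ)/def2-SVP in the gas phase that comes to 9.8 kcal/mol. With the refined single-point energy the climb becomes a barrier in electronic energy above the separated molecules at ωB97M-V/def2-TZVP//B3LYP-D3(BJ)/def2-SVP in the gas phase that comes to 17.1 kcal/mol. On this quantity, the blind forecast of 20.0 kcal/mol for the barrier in electronic energy above the separated molecules at ωB97M-V/def2-TZVP//B3LYP-D3(BJ)/def2-SVP in the gas phase was 2.9 kcal/mol too high. Beyond the saddle point lies the ring, with a reaction energy in electronic energy between the separate, relaxed molecules of the two sides at ωB97M-V/def2-TZVP//B3LYP-D3(BJ)/def2-SVP in the gas phase that comes to -35.6 kcal/mol.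

Next, the geometry at the top. On the side of the substituted carbon, the optimised structure has an N6-C2 distance of 2.21 Å at the transition state. The forecast of 2.30 Å for N6-C2 was 0.09 Å too long, which counts as a hit. At the methylene end, the same structure shows an N9-C7 distance of 2.15 Å. For that contact, the forecast of 2.12 Å for N9-C7 was 0.03 Å too short, which counts as a hit. In the closed ring these contacts settle at an N6-C2 distance of 1.48 Å at the product end of the path and an N9-C7 distance of 1.48 Å.

How far have the bonds themselves come at the saddle point? Lengths alone leave this open, and bond orders address it; the charges are IAO charges and the bond orders are of Wiberg's kind, in the IAO basis, at B3LYP-D3(BJ)/def2-SVP. The two new contacts carry a bond order of 0.26 for N6-C2 at the transition state and a bond order of 0.36 for N9-C7. The old multiple bonds are also on the move: the alkene shows a bond order of 1.54 for C2-C7, and within the azide there are a bond order of 1.41 for N6-N3 and a bond order of 2.09 for N3-N9. Expressed as progress, the two forming bonds have made 32% of their change in bond order on average. As to where on the path the top lies, the blind forecast that the transition state would be early holds: the saddle point is early.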